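`N#Cc1ccc([N:3]=[N+:1]=[N-:4])cc1.O=C[CH:2]=[CH2:9]>>N#Cc1ccc([N:3]2[N:1]=[N:4][C@@H:2](C=O)[CH2:9]2)cc1`

`N#Cc1ccc([N:3]=[N+:1]=[N-:4])cc1.C[CH:2]=[CH2:9]>>C[C@H:2]1[N:4]=[N:1][N:3](c2ccc(C#N)cc2)[CH2:9]1`

One class holds both reactions shown: taken from left to right as drawn, either one is a 1,3-dipolar cycloaddition of an azide to an alkene.

A single group separates the two reactions: C2 of the alkene bears a formyl group in the formyl member and a methyl group in the methyl member. The left-hand side of each reaction holds two separate molecules. One is the alkene, with a double bond between the substituted carbon C2 and the terminal methylene carbon C9. The other is the same aryl azide, a benzene ring with a cyano group para to the azide chain. In that chain N3 is the nitrogen bonded to the ring, N1 the central nitrogen with a formal positive charge, and N4 the terminal nitrogen with a formal negative charge. The right-hand side of each reaction is one molecule with no formal charges, and it contains a five-membered ring of N3, N1, N4, C2 and C9. Two bonds are new in both members: N3-C9 forms and N4-C2 forms. N3-N1 drops to a single bond, and C9-C2 drops to a single bond. No bond present on the left-hand side is lost outright. The changed group sits directly on C2, an atom whose bonds change. On the left-hand side C2 is a carbon of the double bond; on the right-hand side it is a ring carbon bonded to N4 and C9.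

Reaction energies are ranked with their signs, the more negative being the lower, and not ranked at 1.0 kcal/mol or less apart; for both members the reaction energy is taken between the separate, relaxed molecules of the two sides, right-hand side less left-hand side; the four numbers rest on the structures optimised in the gas phase; the four reaction energies are electronic energies, computed at B3LYP-D3(BJ)/def2-SVP. The formyl member has a reaction energy of -26.1 kcal/mol in the gas phase, the methyl member one of -30.4 kcal/mol; the two differ by 4.3 kcal/mol, with the methyl member the lower. The formyl member's reaction energy in a conductor-like polarizable continuum model of acetonitrile amounts to -27.0 kcal/mol, the methyl member's to -32.8 kcal/mol: the methyl member is lower in reaction energy by 5.8 kcal/mol. Subtracting the formyl member's reaction energy from the methyl member's gives the energy of a formal exchange: the methyl member's reaction forwards, the formyl member's backwards. The shifts from the gas phase to the conductor-like model of acetonitrile are -0.9 kcal/mol (the formyl member) and -2.4 kcal/mol (the methyl member); that takes the difference from -4.3 kcal/mol to -5.8 kcal/mol: a change of 1.5 kcal/mol. For this class the count runs over 837 pairs, which draw on 758 reactions: the median shift of a reaction energy is 1.0 kcal/mol in size, the median change of a difference 0.5 kcal/mol; eight in ten differences change by 1.3 kcal/mol or less; ranking is possible in the gas phase for 574 pairs: in the conductor-like model of acetonitrile the ranking comes out the same in 505, opposite in 8, too close to call in 61; the pairs counted for the class include this pair. For one more pair from the class, take the difference as it stands in the gas phase and use that value in the conductor-like model of acetonitrile: eight pairs out of ten stay within 1.3 kcal/mol; the lower member stays the lower in 505 of 574 pairs that can be ranked; a difference changes by 0.5 kcal/mol in the median, a reaction energy on its own shifts by 1.0 kcal/mol: at least twice as much; what is measured is the change of medium, not the error of the continuum model. This pair: a change of 1.5 kcal/mol in the difference, outside the 1.3 kcal/mol that covers eight pairs in ten; the methyl member stays the lower member, in the gas phase and in the conductor-like model of acetonitrile.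

How often such an estimate holds was counted on some computed cases of the class; for further cases it may hold less often.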